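How high is the barrier to closing this ring? Before any number, the structures have to be read with care: `c1c(C(N(c2[c:9]c(C(c3ccc(cc3)Cl)=O)c(Br)cc2)C[CH:7]=[CH2:6])=O)c(c(cc1Br)Br)O>>C1[CH:7][CH2:6][c:9]2c(c(ccc2N1C(=O)c1cc(cc(c1O)Br)Br)Br)C(c1ccc(Cl)cc1)=O`.

As drawn, the step is a six-membered ring closure by an aryl radical on an allyl group.

What does the drawing demand? In the reactant, C9 is the ring carbon with the unpaired electron, and it bears no hydrogen. Its two neighbours in the benzene ring are the carbon that carries the nitrogen and the carbon that carries the ketone group. The nitrogen also bears an amide carbonyl group and the allyl group, whose methylene is joined to C7. C6 is the terminal carbon of that allyl group. One bond forms, C6-C9, and no bond breaks as drawn. C6-C7 drops to a single bond, and the product carries the unpaired electron on C7.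

A sceptic needs to see the geometry of the saddle point. How close are C6 and C9 there, and what has happened to the double bond? The transition state has a C6-C9 separation of 2.40 Å at the saddle and C6-C7 measuring 1.34 Å in the transition state.

What is the scale for those lengths? The two other structures supply C6-C7 measuring 1.32 Å at the path's reactant end, C6-C7 measuring 1.49 Å at the product end and C6-C9 measuring 1.51 Å at the path's product end.

Lengths give no height, and the opening question asks for one. Now for the energies: the scale is gas-phase electronic energy, from the minimum on the reactant side. Behind both geometries and energies stands OrbMol v2, which is a neural network potential.

The ring closure faces a 2.2 kcal/mol barrier. The path began from one starting conformer.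

One thing remains to be known: what is the overall energy change of the step? The calculation assigns it a -41.2 kcal/mol reaction energy from start to end of the path. The potential was trained to match ωB97M-V/def2-TZVPD.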